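Take nothing on trust, the drawing included, and read it atom by atom: `c1ccc([C:8]#[N+:5][CH2-:7])cc1.C[C@@H](Cl)[CH:4]=[O:9]>>C[C@@H](Cl)[C@H:4]1[C:8](c2ccccc2)=[N:5][CH2:7][O:9]1`. In `c1ccc([C:8]#[N+:5][CH2-:7])cc1` a phenyl ring sits on C8, and C8 is tied to N5 by a triple bond. N5 bears the formal plus charge. C7, the methylene carbon bonded to N5, bears the formal minus charge. In `C[C@@H](Cl)[CH:4]=[O:9]` C4 is the aldehyde carbon, doubly bonded to O9 and carrying one hydrogen. Next to C4 stands a stereocentre with a chlorine atom and a methyl group on it; in the drawing, the bonds of that carbon stay as they are.

As drawn, from left to right, this step is a 1,3-dipolar cycloaddition of a nitrile ylide to a carbonyl group.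

The product as drawn is `C[C@@H](Cl)[C@H:4]1[C:8](c2ccccc2)=[N:5][CH2:7][O:9]1`, with a five-membered ring. That ring is made of C4, C8, N5, C7 and O9, with the phenyl ring still on C8 and the chlorine-bearing carbon still on C4. Two bonds form, C8-C4 and C7-O9. C4-O9 drops to a single bond in the same step. The link between C8 and N5 is drawn triple on the left and double on the right, and the formal charges on N5 and C7 are gone from the drawing.

Two conventions are needed from here on. Unless something else is named, barriers are counted from the complex of the two partners and given in electronic energy, in the gas phase, at B3LYP-D3(BJ)/def2-SVP. The bond orders are of Wiberg's kind, in the IAO basis.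

How far does C8 stand from C4, and C7 from O9, at a point on the way up? At 24% of the stretch of the path in which the bonds change, the electronic energy at B3LYP-D3(BJ)/def2-SVP in the gas phase is 2.4 kcal/mol above the complex of the two partners, with C8-C4 at 2.26 Å (bond order 0.27), C7-O9 at 2.59 Å (0.10).

Where does the transition state lie? 39% of the stretch of the path in which the bonds change lies before the transition state.

How high is that transition state, at the level of the geometry and at a second one? The calculation gives a 3.0 kcal/mol barrier at B3LYP-D3(BJ)/def2-SVP in the gas phase, in electronic energy, above the complex of the two partners, and beside it stands a 3.1 kcal/mol barrier at ωB97M-V/def2-TZVP//B3LYP-D3(BJ)/def2-SVP in the gas phase, in electronic energy, above the complex of the two partners.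

How far have the forming bonds moved at that saddle point, counted in bond order? At the transition state the two forming bonds stand, on average, at 25% of their change in bond order; under 40% counts as early and over 60% as late, so it is early; the per cent of the stretch measures something else, the place on the way.

The path runs in one stage.

A sceptic asks for the atoms themselves beyond the saddle point: how far does C8 stand from C4 now, and C7 from O9? At 51% of the stretch of the path in which the bonds change, the electronic energy at B3LYP-D3(BJ)/def2-SVP in the gas phase is 1.8 kcal/mol above the complex of the two partners, with C8-C4 at 1.99 Å (bond order 0.54), C7-O9 at 2.26 Å (0.27).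

From the point at 51% of that stretch the energy has 50.7 kcal/mol yet to fall to the minimum at the product end of the path. The step as drawn has a -48.9 kcal/mol reaction energy at B3LYP-D3(BJ)/def2-SVP in the gas phase, in electronic energy, between the minima at the two ends of the path. For steps of this kind the more reliable ωB97M-V/def2-TZVP puts the reaction energy about 7 kcal/mol lower than B3LYP-D3(BJ)/def2-SVP does, which would make it about -56 kcal/mol for this step.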